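Notes to self on a pair of alkyl shifts that differ in one group. Read the drawings before any number. The amino member is `C=[C:4](/[C:6](C)=[N:3]/C)[CH2:9]N>>C=[C:4]=[C:6](C)[N:3](C)[CH2:9]N`, the hydrogen member is `C=[C:4](/[C:6](C)=[N:3]/C)[CH3:9]>>C=[C:4]=[C:6](C)[N:3](C)[CH3:9]`. In both reactants C9 is a saturated carbon bonded to C4, C4 also carries a terminal methylene group, and C4 is bonded to C6, which bears a methyl group and is double-bonded to N3. N3 has a methyl group of its own. In the product C9 sits on N3, and C4 is the middle carbon of an allene. The bond C9-N3 forms and C9-C4 breaks. The reacting atoms C9, C4, C6 and N3 form a ring of four atoms at the transition state.

The one change sits directly on C9, the atom that exchanges one bond for another. In the hydrogen member C9 is a methyl carbon. In the amino member one hydrogen of C9 is replaced by an amino group.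

What would one guess from that alone? The forecaster pictured the migrating carbon as partly bonded to both neighbours at the saddle point, and it reasoned that such a carbon would be short of electrons. The forecaster argued that the lone pair of the amino group could donate toward that carbon, while in the reactant the group would be a mere spectator. A plain methyl carbon would have nothing of this kind to help it. The forecaster expected the amino member to have the lower barrier, with the effect sitting almost wholly in the transition state.

For the energies, what follows is electronic energy at B3LYP-D3/TZVP in the gas phase wherever nothing else is named, with each barrier counted from the reactant as the data set optimised it on its own. The energies are the RGD1 data set's own, at B3LYP-D3/TZVP; the set assigned each saddle point to its reaction with a trained classifier and reports no path followed from any of them at a DFT level; bond orders and charges are ours, at B3LYP-D3(BJ)/def2-SVP on the data set's geometries. On which member comes in below: the blind forecast that the amino member would have the lower barrier holds: the barrier in electronic energy at B3LYP-D3/TZVP in the gas phase (above the reactant as the data set optimised it on its own) for the hydrogen member, 95.8 kcal/mol, is higher than that for the amino member, 80.4 kcal/mol. As for the size of the gap, the blind forecast of 6.0 kcal/mol for the gap by which the amino member would lie below the other, both barriers taken in electronic energy at B3LYP-D3/TZVP in the gas phase (above the reactant as the data set optimised it on its own), came out 9.4 kcal/mol too small. Worth writing down on its own line: the barrier in electronic energy at B3LYP-D3/TZVP in the gas phase (above the reactant as the data set optimised it on its own) of the amino member lies 15.4 kcal/mol below that of the hydrogen member.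

Now the two saddle points, bond by bond. The breaking bond is the one to ask about at the start, and here C9-C4 at the transition state of the hydrogen member, 2.30 Å, is shorter than that bond at the transition state of the amino member, 2.65 Å. For the new bond to nitrogen, C9-N3 at the transition state of the hydrogen member, 2.05 Å, is shorter than that bond at the transition state of the amino member, 2.38 Å.

Next, the bond orders; bond orders are Wiberg bond orders in the IAO basis, at B3LYP-D3(BJ)/def2-SVP on the data set's geometries. Averaged over both bonds, the mean share of their change in bond order that the two forming and breaking bonds have made at the transition state of the hydrogen member, 51%, and that at the transition state of the amino member, 52%, are about the same, and the transition state is central in both members. How evenly the two bonds change is a separate matter: the synchronicity at the transition state of the amino member, 0.54, is smaller than that at the transition state of the hydrogen member, 0.88. Within the amino member, at the transition state of the amino member, C9-C4 is further along than C9-N3.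

The product side also needs a line: the reaction energy in electronic energy at B3LYP-D3/TZVP in the gas phase (between the molecules of the two sides, each as the data set optimised it on its own) for the amino member, 21.5 kcal/mol, is lower than that for the hydrogen member, 24.4 kcal/mol.

Which transition-state distance goes with the barrier in this pair? In this pair the lower barrier in electronic energy at B3LYP-D3/TZVP in the gas phase goes with the longer C9-C4 distance at the transition state.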